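Which bonds have to be made and broken in `N#C[c:6]1[cH:4][cH:7]o[cH:8]1.COC(=O)[C:1](CO)=[CH2:3]>>COC(=O)[C@@:1]1(CO)[C@@H:7]2O[C@@H:8]([C:6](C#N)=[CH:4]2)[CH2:3]1`? Two have to be made, C7-C1 and C8-C3, and you can see that nothing breaks outright. Read the drawing and the rest comes by itself: C1-C3 drops to a single bond, C7-C4 drops to a single bond, C6-C8 drops to a single bond, and C4-C6 rises to a double bond. The cyano group stays on C6, the ester group and the hydroxymethyl group stay on C1, and C3 is the methylene end. C7 is joined to C1 and C8 to C3, so a new ring closes, with the furan oxygen as its bridge. The step drawn here, read from left to right, is a Diels-Alder reaction.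

Where was the geometry found? The saddle point and the minima on both sides were optimised at B3LYP-D3(BJ)/def2-SVP in the gas phase, and at that saddle point the reacting atoms form a ring of six atoms, endo, with the carbonyl group on C1 s-cis. Every other level you meet today is a single point on those structures. So two questions stand open: how high is the barrier at each level, and how far does each number differ from the one at the level of the geometry?

Energies are given in electronic energy at B3LYP-D3(BJ)/def2-SVP in the gas phase and a barrier is counted from the separated molecules, unless something else is named. Here the step has a barrier of 11.2 kcal/mol in electronic energy above the separated molecules at B3LYP-D3(BJ)/def2-SVP in the gas phase. What do you get once the dispersion term is gone? The calculation has a barrier of 21.7 kcal/mol in electronic energy above the separated molecules at B3LYP/def2-SVP//B3LYP-D3(BJ)/def2-SVP in the gas phase. Keep the basis set, swap the functional, and you have a barrier of 8.2 kcal/mol in electronic energy above the separated molecules at PBE0-D3(BJ)/def2-SVP//B3LYP-D3(BJ)/def2-SVP in the gas phase. Now take a third functional, on two other basis sets. The first basis set brings a barrier of 15.5 kcal/mol in electronic energy above the separated molecules at M06-2X/6-311+G(d,p)//B3LYP-D3(BJ)/def2-SVP in the gas phase. The second brings a barrier of 18.6 kcal/mol in electronic energy above the separated molecules at M06-2X/def2-TZVP//B3LYP-D3(BJ)/def2-SVP in the gas phase.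

Now the reaction energies, in the same order of levels. You start from a -12.7 kcal/mol reaction energy in electronic energy between the separate, relaxed molecules of the two sides at B3LYP-D3(BJ)/def2-SVP in the gas phase. With the dispersion term gone, there stands a -2.7 kcal/mol reaction energy in electronic energy between the separate, relaxed molecules of the two sides at B3LYP/def2-SVP//B3LYP-D3(BJ)/def2-SVP in the gas phase. The swap of functional brings a -21.8 kcal/mol reaction energy in electronic energy between the separate, relaxed molecules of the two sides at PBE0-D3(BJ)/def2-SVP//B3LYP-D3(BJ)/def2-SVP in the gas phase. The third functional has a -14.2 kcal/mol reaction energy in electronic energy between the separate, relaxed molecules of the two sides at M06-2X/6-311+G(d,p)//B3LYP-D3(BJ)/def2-SVP in the gas phase on its first basis set. On its second basis set it has a -11.0 kcal/mol reaction energy in electronic energy between the separate, relaxed molecules of the two sides at M06-2X/def2-TZVP//B3LYP-D3(BJ)/def2-SVP in the gas phase.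

And how far does each barrier stand from the one at the level of the geometry? Begin with the dispersion term: at B3LYP-D3(BJ)/def2-SVP, in electronic energy, the D3(BJ) dispersion term lowers the barrier, counted from the separated molecules, by 10.5 kcal/mol. For the swap of functional, going from B3LYP-D3(BJ)/def2-SVP to PBE0-D3(BJ)/def2-SVP//B3LYP-D3(BJ)/def2-SVP, in electronic energy in the gas phase, lowers the barrier, counted from the separated molecules, by 3.0 kcal/mol. For the third functional on its first basis set, going from B3LYP-D3(BJ)/def2-SVP to M06-2X/6-311+G(d,p)//B3LYP-D3(BJ)/def2-SVP, in electronic energy in the gas phase, raises the barrier, counted from the separated molecules, by 4.3 kcal/mol. On its second basis set, going from B3LYP-D3(BJ)/def2-SVP to M06-2X/def2-TZVP//B3LYP-D3(BJ)/def2-SVP, in electronic energy in the gas phase, raises the barrier, counted from the separated molecules, by 7.4 kcal/mol.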